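Looking at the two structures, the forecaster thought of a ring closure in which both new bonds are made in a single event. To fix the names: partner A is `[CH2:3]=[N+:6]=[N-:4]`, which bears C3, N4 and N6, and partner B is `[CH2:2]=[C:9](C)OC`, which bears C2 and C9. As drawn, C3 is the methylene end of partner A and N4 is its terminal nitrogen, with N6 between them. In partner B, C2 is the unsubstituted methylene carbon, and C9 carries the methoxy group and a methyl group. C3-C2 forms and N4-C9 forms, so the product `CO[C@@:9]1(C)[CH2:2][CH2:3][N:6]=[N:4]1` holds a ring of five atoms in which C9 has four non-hydrogen neighbours.

The forecaster reasoned that the methoxy group pushes electron density into the alkene and raises its occupied frontier orbital. It reasoned that C3 is the nucleophilic end of the dipole, so the orbital pairing should be somewhat mismatched. The donor was therefore expected to give no strong acceleration, and the barrier was expected to be that of an ordinary addition to a simple alkene. For the geometry, the forecaster argued that C2 is open and carries the larger coefficient for bonding to C3, so that contact should be the tighter one at the saddle point. It thought that C9 bears two substituents and that the nitrogen terminus is the weaker bond-forming partner, so the contact from N4 to C9 should remain longer. With both contacts expected to be long and both partners expected to be only slightly distorted, the forecaster pictured a saddle point on the reactant side of the path.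

Now the calculation, geometry to start with. The reacting atoms form a ring of five atoms at the saddle point, and the path runs in one stage. The optimised structure has C3-C2 at 2.21 Å at the transition state. The forecast of 2.22 Å for C3-C2 was 0.01 Å too long, which counts as a hit. For reference, the finished bond appears as C3-C2 at 1.53 Å at the product end of the path. The other contact comes out as N4-C9 at 2.41 Å at the transition state. On that distance, the forecast of 2.55 Å for N4-C9 was 0.14 Å too long, which counts as a hit. The ring itself ends with N4-C9 at 1.51 Å at the product end of the path.

Next question: how high is the climb? A note on conventions for my later self: the level is ωB97M-V/def2-TZVP//B3LYP-D3(BJ)/def2-SVP in the gas phase and the energies are given in free energy (low modes after Grimme, 1 M), unless something else is named; a barrier is counted from the complex of the two partners. The computed path passes over a barrier of 25.9 kcal/mol in free energy (low modes after Grimme, 1 M) above the complex of the two partners at ωB97M-V/def2-TZVP//B3LYP-D3(BJ)/def2-SVP in the gas phase. The blind forecast of 17.0 kcal/mol for the barrier in free energy (low modes after Grimme, 1 M) above the complex of the two partners at ωB97M-V/def2-TZVP//B3LYP-D3(BJ)/def2-SVP in the gas phase was 8.9 kcal/mol too low. Beyond the saddle point the ring closure comes with a -29.3 kcal/mol reaction energy in free energy (low modes after Grimme, 1 M) between the minima at the two ends of the path at ωB97M-V/def2-TZVP//B3LYP-D3(BJ)/def2-SVP in the gas phase.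

Last question: how far along do the bonds stand at the saddle point? Another convention to remember: the charges are IAO charges and the bond orders are of Wiberg's kind, in the IAO basis, at B3LYP-D3(BJ)/def2-SVP. The two new contacts show a bond order of 0.37 for C3-C2 at the transition state and a bond order of 0.24 for N4-C9. In terms of progress, C3-C2 has covered 36% of the way to its product bond order, and N4-C9 has covered 26% of the way to its product bond order. On average the two forming bonds stand at 31% of their change in bond order. The old alkene bond still has a bond order of 1.52 for C2-C9. As for where the saddle point sits, the blind forecast that the transition state would be early holds: the transition state is early.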